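Which atoms change partners in this step: `CC(C)/[N:7]=[CH:2]/[CH:8]=[CH:5]\[O:1][SiH:4](C)C>>CC(C)[N:7](/[CH:2]=[CH:8]\[CH:5]=[O:1])[SiH:4](C)C`?

Start at the reacting atoms on the left. Si4 carries one hydrogen and two methyl groups and is bonded to O1, and N7 carries an isopropyl group. The step drawn here, read from left to right, is a 1,5-shift of a silyl group from oxygen to nitrogen.

The left-hand molecule is an imine and a silyl enol ether in one open chain: N7 is doubly bonded to C2, C2 singly bonded to C8, C8 doubly bonded to C5, and C5 singly bonded to O1, with one hydrogen on each of C2, C8 and C5. As drawn, C2 and O1 stand cis on the C8-C5 double bond. The right-hand molecule is an aldehyde with C5 as its aldehyde carbon, and its N7 bears the isopropyl group, Si4 and C2. N7 and C5 stand cis on the C2-C8 double bond there. The N7-Si4 bond is new on the right, and the O1-Si4 bond is gone: Si4 passes from O1 to N7. C2-C8 rises to a double bond and C5-O1 rises to a double bond, while N7-C2 drops to a single bond and C8-C5 drops to a single bond.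

One set of geometries, optimised at B3LYP-D3(BJ)/def2-SVP, serves both levels; a reaction energy is the difference between the reactant and the product, each at its lowest located minimum; the comparison is of electronic energies in the gas phase. For this step the calculation gives a reaction energy of -1.7 kcal/mol at B3LYP-D3(BJ)/def2-SVP and of 2.5 kcal/mol at B3LYP-D3(BJ)/def2-TZVP: a shift of +4.2 kcal/mol; the reaction energy's sign turns between the two levels. Within the class, over 38 counted steps, the median shift is +1.5 kcal/mol, with eight of ten between +1.1 kcal/mol and +2.2 kcal/mol; this step, not one of those counted, lies over that span. On a further step of the class, its reaction energy at B3LYP-D3(BJ)/def2-SVP plus 1.5 kcal/mol stands for the one at B3LYP-D3(BJ)/def2-TZVP, allowing 0.7 kcal/mol, that span's farthest reach from its median; that margin is on the change of level alone. On this step: -1.7 kcal/mol plus 1.5 kcal/mol gives -0.2 kcal/mol; the value computed at B3LYP-D3(BJ)/def2-TZVP is 2.5 kcal/mol, a gap of 2.7 kcal/mol, outside the margin; if the 1.5 kcal/mol is left out, the gap comes to 4.2 kcal/mol.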